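Look at `[C-:8]#[N+:2][CH2:1]CC(=O)CC` as drawn. C1 is a methylene carbon with N2 on one side and a second methylene on the other, and that second methylene sits on a ketone carbonyl with an ethyl group beyond it. N2 carries the formal plus charge and is triple-bonded to the terminal C8, which carries the formal minus charge. What has to change to reach `CCC(=O)C[CH2:1][C:8]#[N:2]`? C1-C8 forms and C1-N2 breaks.

The step drawn here, read from left to right, is a rearrangement of an isocyanide to a nitrile.

What would you expect from the structures alone? The forecaster pictured C1 bridging N2 and C8 in a tight transition state. The forecaster judged the ketone too remote to conjugate with C1 or to take part in the shift. Its weak inductive pull should leave the barrier close to that of a simple primary alkyl isocyanide. The forecaster also expected the step to release energy. The nitrile should be the stabler isomer, and it would avoid the charge-separated arrangement of the isocyanide. The new C1-C8 bond should be stronger than the C1-N2 bond it replaces, and the remote ketone should leave that preference intact.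

So how high is the climb? For this, what follows is electronic energy at ωB97M-V/def2-TZVP on geometries from B3LYP-D3(BJ)/def2-SVP in the gas phase wherever nothing else is named, with each barrier counted from the reactant at its lowest located minimum. The calculation finds a barrier in electronic energy above the reactant at its lowest located minimum at ωB97M-V/def2-TZVP//B3LYP-D3(BJ)/def2-SVP in the gas phase that comes to 37.9 kcal/mol. As for that climb, the blind forecast of 38.0 kcal/mol for the barrier in electronic energy above the reactant at its lowest located minimum at ωB97M-V/def2-TZVP//B3LYP-D3(BJ)/def2-SVP in the gas phase came out 0.1 kcal/mol too high, which counts as a hit. Between the two isomers, you get a reaction energy in electronic energy between the separate, relaxed molecules of the two sides at ωB97M-V/def2-TZVP//B3LYP-D3(BJ)/def2-SVP in the gas phase that comes to -20.8 kcal/mol. The blind forecast of -23.0 kcal/mol for the reaction energy in electronic energy between the separate, relaxed molecules of the two sides at ωB97M-V/def2-TZVP//B3LYP-D3(BJ)/def2-SVP in the gas phase came out 2.2 kcal/mol too low.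

Now stay with the same saddle point and change the kind of energy. With zero-point energy you arrive at a barrier in electronic energy with zero-point energy above the reactant at its lowest located minimum at ωB97M-V/def2-TZVP//B3LYP-D3(BJ)/def2-SVP in the gas phase that comes to 36.2 kcal/mol. Enthalpy brings a barrier in enthalpy above the reactant at its lowest located minimum at ωB97M-V/def2-TZVP//B3LYP-D3(BJ)/def2-SVP in the gas phase that comes to 36.1 kcal/mol.

The free energy of activation is the gap in free energy between the saddle point and the reactant minimum, with the thermal motions counted at a given temperature and standard state. Here you have a barrier in free energy (harmonic, 1 atm) above the reactant at its lowest located minimum at ωB97M-V/def2-TZVP//B3LYP-D3(BJ)/def2-SVP in the gas phase that comes to 36.4 kcal/mol. Treat the low modes differently and you reach a barrier in free energy (low modes after Grimme, 1 atm) above the reactant at its lowest located minimum at ωB97M-V/def2-TZVP//B3LYP-D3(BJ)/def2-SVP in the gas phase that comes to 36.3 kcal/mol. And the standard state? The harmonic treatment then gives a barrier in free energy (harmonic, 1 M) above the reactant at its lowest located minimum at ωB97M-V/def2-TZVP//B3LYP-D3(BJ)/def2-SVP in the gas phase that comes to 36.4 kcal/mol, and the Grimme treatment gives a barrier in free energy (low modes after Grimme, 1 M) above the reactant at its lowest located minimum at ωB97M-V/def2-TZVP//B3LYP-D3(BJ)/def2-SVP in the gas phase that comes to 36.3 kcal/mol.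

What if you keep the geometries and change the method? On the geometries optimised at B3LYP-D3(BJ)/def2-SVP, the saddle point's and those of the minima on both sides, the barrier in electronic energy above the reactant at its lowest located minimum in the gas phase comes to 43.7 kcal/mol at B3LYP-D3(BJ)/def2-SVP, 40.1 kcal/mol at M06-2X/6-31G(d), 44.0 kcal/mol at PBE0-D3(BJ)/def2-SVP, 39.8 kcal/mol at PBE0-D3(BJ)/def2-TZVP and 37.9 kcal/mol at ωB97M-V/def2-TZVP. Measured against the geometry's own level, going from B3LYP-D3(BJ)/def2-SVP to M06-2X/6-31G(d)//B3LYP-D3(BJ)/def2-SVP, in electronic energy in the gas phase, lowers the barrier, counted from the reactant at its lowest located minimum, by 3.6 kcal/mol. Next, going from B3LYP-D3(BJ)/def2-SVP to PBE0-D3(BJ)/def2-SVP//B3LYP-D3(BJ)/def2-SVP, in electronic energy in the gas phase, moves the barrier, counted from the reactant at its lowest located minimum, by 0.3 kcal/mol, which counts as about the same. Then the bigger basis set: going from B3LYP-D3(BJ)/def2-SVP to PBE0-D3(BJ)/def2-TZVP//B3LYP-D3(BJ)/def2-SVP, in electronic energy in the gas phase, lowers the barrier, counted from the reactant at its lowest located minimum, by 3.9 kcal/mol.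

And a surrounding solvent? Going from the gas phase to a conductor-like polarizable continuum model of acetonitrile at B3LYP-D3(BJ)/def2-SVP, in electronic energy, moves the barrier, counted from the reactant at its lowest located minimum, by 0.8 kcal/mol, which counts as about the same, and going from the gas phase to the SMD (solvation model based on density) continuum model of acetonitrile at B3LYP-D3(BJ)/def2-SVP, in electronic energy, moves the barrier, counted from the reactant at its lowest located minimum, by 0.1 kcal/mol, which counts as about the same. Going from the gas phase to a conductor-like polarizable continuum model of toluene at B3LYP-D3(BJ)/def2-SVP, in electronic energy, moves the barrier, counted from the reactant at its lowest located minimum, by 0.4 kcal/mol, which counts as about the same, and going from the gas phase to the SMD (solvation model based on density) continuum model of toluene at B3LYP-D3(BJ)/def2-SVP, in electronic energy, moves the barrier, counted from the reactant at its lowest located minimum, by 0.0 kcal/mol, which counts as about the same.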